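The bonds to make and break can be read off the drawing: `C1CC1/[N:5]=[CH:6]/[CH:3]=[CH:4]\[CH3:7]>>C1CC1[NH:5]/[CH:6]=[CH:3]\[CH:4]=[CH2:7]`. H7-N5 has to form and H7-C7 has to break. As drawn, from left to right, this step is a [1,5] sigmatropic shift of hydrogen from a methyl group, cis to the imine carbon and facing the lone pair of nitrogen, to the nitrogen of a 1-azadiene, giving a dienamine. The reacting chain of the reactant `[CH3:7]/[CH:4]=[CH:3]\[CH:6]=[N:5]\C1CC1` runs N5, C6, C3, C4, C7. N5 carries a cyclopropyl group and a double bond to C6. C6 bears one hydrogen and is joined to C3 by a single bond; C3 and C4 each bear one hydrogen and share a double bond. C4 carries the methyl carbon C7, and H7 is one of the three hydrogens on C7. Along the chain, C6-N5 drops to a single bond, C3-C6 rises to a double bond, C4-C3 drops to a single bond and C7-C4 rises to a double bond. In the product `[CH2:7]=[CH:4]/[CH:3]=[CH:6]\[NH:5]C1CC1`, N5 now bears the former H7, and C7 is a methylene end with two hydrogens. The two barriers are taken from the reactant at its lowest located minimum; one level serves throughout, B3LYP-D3(BJ)/def2-SVP, for geometries and harmonic frequencies too; free energies are for an ideal gas at 1 atm, 298.15 K; in this class one molecule passes through the saddle point. From electronic to Gibbs free energy a barrier adds three changes: zero-point energy, thermal enthalpy, and entropy times minus the temperature. This step's barrier: 28.6 kcal/mol in electronic energy, 26.7 kcal/mol in free energy; the correction is -1.9 kcal/mol. Four in five of 193 counted steps of the class show a correction from -2.2 kcal/mol to -1.2 kcal/mol, median -1.8 kcal/mol; this step's correction lies inside that range. An estimate for a further step of the class: its electronic barrier with 1.8 kcal/mol taken off, give or take 0.6 kcal/mol; at least four counted steps in five bear that out. Tried on this step: 28.6 kcal/mol with 1.8 kcal/mol taken off comes to 26.8 kcal/mol; the calculation gives 26.7 kcal/mol: 0.1 kcal/mol off, inside the margin.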